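What does it take to carry `O=[C:1]1[CH:6]=[C:7](C(F)F)[CH2:5]1>>O=[C:1]=[CH:6][C:7](C(F)F)=[CH2:5]` from left to right? The left-hand structure holds a four-membered ring with a carbonyl group and a ring double bond. C1 carries the carbonyl oxygen, C5 is a methylene carbon, C6 bears one hydrogen, and C7 bears the difluoromethyl group. On the right, the same atoms stand as an open chain. One bond is drawn to break, C1-C5, and none is drawn to form. Along with that, C1-C6 rises to a double bond, C7-C5 rises to a double bond, and C6-C7 drops to a single bond. The step drawn here, read from left to right, is an electrocyclic ring opening of a cyclobutenone to a vinylketene.

Does anything lie between the ring and the open chain along the path? The path has a single stage. So there is one saddle point to inspect, and what has to be known is how stretched C1-C5 is there. The optimised ring starts with a C1-C5 distance of 1.57 Å at the reactant end of the path, and the path reaches a C1-C5 distance of 2.10 Å at the transition state. The structure at that point has a single imaginary frequency of 659i cm-1.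

A distance alone leaves open how much bonding remains. The bond orders are of Wiberg's kind, in the IAO basis and the charges are IAO charges, at B3LYP-D3(BJ)/def2-SVP. The transition state holds a bond order of 0.45 for C1-C5 at the transition state, and C1-C5 has covered 55% of the way to its product bond order. What of the three bonds around the rest of the ring? The transition state also shows a bond order of 1.31 for C1-C6, a bond order of 1.32 for C7-C5 and a bond order of 1.43 for C6-C7. Where does that place it between the two ends? This is a central transition state.

Does charge shift between the two carbons that part? The calculation shows C1 with a charge of 0.39 e at the reactant end of the path and C5 with a charge of -0.31 e. The saddle point carries C1 with a charge of 0.41 e at the transition state and C5 with a charge of -0.38 e.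

Now the cost, and for that the terms must be fixed. Unless the sentence names something else, read every energy as electronic energy at ωB97M-V/def2-TZVP on geometries from B3LYP-D3(BJ)/def2-SVP in the gas phase and every barrier as measured from the minimum at the reactant end of the path. The climb out of the ring comes to a 28.2 kcal/mol barrier at ωB97M-V/def2-TZVP//B3LYP-D3(BJ)/def2-SVP in the gas phase, in electronic energy, above the minimum at the reactant end of the path. And where does the step end? The open chain stands at a reaction energy of -3.1 kcal/mol at ωB97M-V/def2-TZVP//B3LYP-D3(BJ)/def2-SVP in the gas phase, in electronic energy, between the minima at the two ends of the path.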